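Notes to self on a pair that differs in one ring. The 3-furyl member as drawn: `CO[C:7](=[CH2:3])[O:6][CH2:8][C:5](c1ccoc1)=[CH2:4]>>CO[C:7]([CH2:3][CH2:4][C:5](c1ccoc1)=[CH2:8])=[O:6]`. The 4-pyridyl member has the same skeleton: `CO[C:7](=[CH2:3])[O:6][CH2:8][C:5](c1ccncc1)=[CH2:4]`. C7 carries a methoxy group and the methylene end C3, and O6 links C7 to C8. C5 is bonded to C8 and to the methylene end C4, and it also carries the ring. C3-C4 forms and O6-C8 breaks in the same step. Around them, C3-C7 and C5-C4 drop to single bonds, while C7-O6 and C8-C5 rise to double bonds. The reacting atoms form a ring of six atoms at the transition state, a boat in both members.

The one change sits on C5. That atom is in neither of the bonds drawn as forming or breaking, but it stands next to C4 and next to C8, an end of each.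

The forecaster reasoned that C5 would sit at a node of the allyl frontier orbital, so the ring would have only a weak handle on the barrier. The forecaster thought of the furan ring as donating and the pyridine ring as withdrawing. The forecaster expected any leftover effect to lean slightly to the pyridine ring, since a withdrawing ring should ease the loosening of the carbon-oxygen bond. The forecaster concluded that the two barriers would be about the same, with the 4-pyridyl barrier expected to be marginally the lower one.

What follows is electronic energy at ωB97M-V/def2-TZVP on geometries from B3LYP-D3(BJ)/def2-SVP in the gas phase, with each barrier counted from the reactant at its lowest located minimum, wherever nothing else is named. The blind forecast that the two barriers would come out about the same does not hold: the barrier in electronic energy above the reactant at its lowest located minimum at ωB97M-V/def2-TZVP//B3LYP-D3(BJ)/def2-SVP in the gas phase for the 4-pyridyl member, 25.9 kcal/mol, is lower than that for the 3-furyl member, 27.5 kcal/mol. For the size of the difference, the blind forecast of 0.6 kcal/mol for the gap between the two barriers in electronic energy above the reactant at its lowest located minimum at ωB97M-V/def2-TZVP//B3LYP-D3(BJ)/def2-SVP in the gas phase came out 1.0 kcal/mol too small. In the calculation, going from one ring to the other on C5, the barrier in electronic energy above the reactant at its lowest located minimum at ωB97M-V/def2-TZVP//B3LYP-D3(BJ)/def2-SVP in the gas phase of the 3-furyl member lies 1.6 kcal/mol above that of the 4-pyridyl member.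

Now each transition state, bond by bond. The bond orders are of Wiberg's kind, in the IAO basis and the charges are IAO charges, at B3LYP-D3(BJ)/def2-SVP. C4 stands next to C5, and C3-C4 is the bond to look at now. C3-C4 at the transition state of the 4-pyridyl member, 2.43 Å, is shorter than that bond at the transition state of the 3-furyl member, 2.49 Å. C8 stands next to C5 as well, and its bond to look at is O6-C8. O6-C8 at the transition state of the 3-furyl member, 1.84 Å, is longer than that bond at the transition state of the 4-pyridyl member, 1.80 Å. Within the 3-furyl member, at the transition state of the 3-furyl member, O6-C8 is further along than C3-C4. As for position on the path, the transition state is early in both members. On the four atoms at the ends of these two bonds, the two members are about the same in the charge on C3, the charge on O6, the charge on C8 and the charge on C4, all at the transition state.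

At the product end, the reaction energy in electronic energy between the reactant and the product, each at its lowest located minimum at ωB97M-V/def2-TZVP//B3LYP-D3(BJ)/def2-SVP in the gas phase for the 4-pyridyl member, -37.2 kcal/mol, and that for the 3-furyl member, -36.8 kcal/mol, are about the same. For comparison, the barrier in electronic energy above the reactant at its lowest located minimum at B3LYP-D3(BJ)/def2-SVP in the gas phase for the 4-pyridyl member, 21.3 kcal/mol, and that for the 3-furyl member, 22.3 kcal/mol, are about the same.

Does the C3-C4 distance at the transition state go along with the barrier here?

In this pair the lower barrier in electronic energy above the reactant at its lowest located minimum at ωB97M-V/def2-TZVP//B3LYP-D3(BJ)/def2-SVP in the gas phase goes with the shorter C3-C4 distance at the transition state.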